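Two bonds have to break in `COC(=O)[C@@]1(SC)C[C@@H:5]2[C:1](=O)[O:2][C@H:4]1[CH:3]=[CH:6]2>>O=[C:1]=[O:2].COC(=O)[C@@]1(SC)C[CH:5]=[CH:6][CH:3]=[CH:4]1`: C5-C1 and C4-O2. No new bond forms between atoms that start apart; everything else is a shift of bond order among atoms already joined.

The step drawn here, read from left to right, is a retro-Diels-Alder loss of carbon dioxide from the bicyclic adduct of a 2-pyrone and an alkene.

The starting material `COC(=O)[C@@]1(SC)C[C@H:5]2[CH:6]=[CH:3][C@@H:4]1[O:2][C:1]2=O` is a bridged lactone. Its two bridgehead carbons are C5 and C4, and three bridges run between them. One is the lactone unit: C5 is bonded to the carbonyl carbon C1, C1 to the ring oxygen O2, and O2 to C4. The second is the alkene between C3 and C6, with C3 bonded to C4 and C6 bonded to C5. The third is a saturated pair of carbons: a methylene group on C5 and a quaternary carbon on C4.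

That quaternary carbon bears a methyl ester group and a methylthio group. C4 stands directly next to it, and C5 stands one carbon away from it, with the methylene group in between. C4, C5, C3 and C6 each carry one hydrogen. Neither the ester group nor the methylthio group stands on an atom whose bonds change.

Now the bookkeeping. C5-C1 breaks and C4-O2 breaks, and C1 comes away with O2 and its carbonyl oxygen as `O=[C:1]=[O:2]`. O2-C1 rises to a double bond. In the carbon skeleton, C5-C6 rises to a double bond, C3-C4 rises to a double bond, and C6-C3 drops to a single bond.

What remains is the diene `COC(=O)[C@]1(SC)[CH:4]=[CH:3][CH:6]=[CH:5]C1`. Its carbon ring has six members. Going round from the quaternary carbon, the ring runs through the methylene group to C5, on to C6 and C3, then to C4, which closes back onto the quaternary carbon. The ester and methylthio groups stay on the quaternary carbon, which now stands next to the alkene carbon C4. C5 and C4 are stereocentres in the starting material and plain alkene carbons in the diene.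

At B3LYP-D3(BJ)/def2-SVP in the gas phase: electronic energies, counted from the minimum at the reactant end of the path; a bond's progress is the share made of its change in Wiberg bond order between the path's two ends.

34.6 kcal/mol is the barrier, -9.5 kcal/mol the reaction energy.

At the saddle point C5-C1 measures 1.81 Å (bond order 0.57) and C4-O2 measures 2.17 Å (bond order 0.27).

There the two breaking bonds have come 55% of their way on the mean; in its class, 246 steps computed alike, the median is 54% and eight of ten lie between 53% and 55%: this step lies at the upper edge of that span, within a point of its end.

These steps split at their median reaction energy, -9.5 kcal/mol: the more downhill half has its saddle points at a median of 54%, the other half at 54%: within a point of each other: in this class the two halves do not part; this step is of the more downhill half.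

Three classes computed alike, in the order of their median reaction energies, each with that median and with the median of how far the bonds have come at its saddle points: 231 steps of the kind a diimide reduction of an alkene: -71.4 kcal/mol, 21%; this step's own class, 246 steps: -9.5 kcal/mol, 54%; 81 steps of the kind a 1,5-electrocyclisation of a vinyldiazo compound to a 3H-pyrazole: -4.2 kcal/mol, 41%.

In 0 of every 100 steps of this step's class the bond that stands in C5-C1's place is further along at the saddle point than the one in C4-O2's, in 100 the other way round; in 0 the two are level or no call can be made; in this step C4-O2 is the further along.

A next step of this step's class has one point to allow for around the class's median: eight of ten or more of its steps keep within that. This step's barrier is better taken from ωB97M-V/def2-TZVP, which on the same geometries gives 41.9 kcal/mol. At ωB97M-V/def2-TZVP the median reaction energy for the 1,5-electrocyclisation of a vinyldiazo compound to a 3H-pyrazole would be about -11 kcal/mol in place of -4.2 kcal/mol.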